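Student: Which bonds have to be made and broken in `C[C:9](=[O:2])/[C:7]([N+](=O)[O-])=[C:6](/C)[CH3:1]>>C/[C:9]([OH:2])=[C:7](\[N+](=O)[O-])[C:6](C)=[CH2:1]`?

Tutor: H1-O2 forms and H1-C1 breaks. The step drawn here, read from left to right, is a [1,5] sigmatropic shift of hydrogen from a methyl group, cis to the carbonyl group, to the oxygen of an enone or enal, giving a dienol.

Look at the reactant `C[C:9](=[O:2])[C:7](=[C:6](C)[CH3:1])[N+](=O)[O-]` atom by atom. It is a ketone: C9 carries O2 as its carbonyl oxygen, a methyl group of its own, and C7. C7 bears the nitro group and is joined by a double bond to C6. C6 carries two methyl groups, and one of them is C1, the carbon that holds H1. The atoms that take part in the change form the chain C1, C6, C7, C9, O2, with H1 on its C1 end.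

In the product `[CH2:1]=[C:6](C)/[C:7](=[C:9](/C)[OH:2])[N+](=O)[O-]`, H1 has passed from C1 to O2, and O2 is now a hydroxyl oxygen on C9. C1-C6 rises to a double bond, leaving C1 as a methylene end. C6-C7 drops to a single bond. C7-C9 rises to a double bond. C9-O2 drops to a single bond.

Every barrier is taken from the reactant at its lowest located minimum; the geometries are those optimised in the gas phase, and a solvent model enters by single-point energies on them; one level serves throughout, B3LYP-D3(BJ)/def2-SVP, and the energies are electronic. For this step a barrier of 24.2 kcal/mol in the gas phase stands beside one of 24.6 kcal/mol in a conductor-like polarizable continuum model of acetonitrile: a change of +0.4 kcal/mol. With 169 steps of this class counted, the same change of medium shifts the barrier by +1.1 kcal/mol in the median, and by +0.7 kcal/mol to +1.5 kcal/mol in eight of ten; this step belongs to those counted and lies below that span. If a further step of this class is in question, add 1.1 kcal/mol to its barrier in the gas phase to estimate the one in the conductor-like model of acetonitrile; that estimate has a margin of 0.4 kcal/mol, the span's greatest distance from the median; the margin is on the shift alone, not on how true the continuum model is. This step's barrier by the rule is 24.2 kcal/mol plus 1.1 kcal/mol, which is 25.3 kcal/mol; the calculation in the conductor-like model of acetonitrile gives 24.6 kcal/mol, a distance of 0.7 kcal/mol, outside the margin; had nothing been added, only 0.4 kcal/mol would lie between the two: this step is served better without the rule.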